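`Clc1ccc([CH:4]=[N+:3]=[N-:6])cc1.COC(=O)C[C:8]#[CH:5]`

Start with the ring, everyone. At the saddle point of this step the reacting atoms form a ring of five atoms, C4, N3, N6, C8 and C5, and you can find each one by its label in the reaction as drawn: `Clc1ccc([CH:4]=[N+:3]=[N-:6])cc1.COC(=O)C[C:8]#[CH:5]>>COC(=O)C[C:8]1=[CH:5][C@@H:4](c2ccc(Cl)cc2)[N:3]=[N:6]1`. As drawn, from left to right, this step is a 1,3-dipolar cycloaddition of a diazo compound to an alkyne.

What can you read off the structures? On the left, C4 carries the chlorophenyl group and one hydrogen and is double-bonded to N3, with N6 at the end of the chain. C8 and C5 are the two ends of the triple bond, and C8 carries the methylene group that leads to the ester group. Which bonds are new? Two: C4-C5 and N6-C8 form, and a five-membered ring closes in the product. C4-N3 drops to a single bond. C5-C8 is drawn triple on the left and double on the right.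

Where do the geometries come from? The saddle point and the minima on both sides were optimised at B3LYP-D3(BJ)/def2-SVP, and every other level here is a single point on those geometries. So two questions are open. How high is the barrier at each level? And how far apart do the numbers lie from one level to the next?

Begin at the geometry's own level. The setting, unless another is named: electronic energy, B3LYP-D3(BJ)/def2-SVP, the gas phase, with a barrier measured from the separated molecules. There the step has a barrier that comes to 9.8 kcal/mol in electronic energy above the separated molecules at B3LYP-D3(BJ)/def2-SVP in the gas phase. For the whole step you get a -52.3 kcal/mol reaction energy in electronic energy between the separate, relaxed molecules of the two sides at B3LYP-D3(BJ)/def2-SVP in the gas phase.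

Now take B3LYP/def2-SVP, the level with the dispersion term left out. Here the step has a barrier that comes to 17.8 kcal/mol in electronic energy above the separated molecules at B3LYP/def2-SVP//B3LYP-D3(BJ)/def2-SVP in the gas phase. The two sides of the step are separated by a -44.9 kcal/mol reaction energy in electronic energy between the separate, relaxed molecules of the two sides at B3LYP/def2-SVP//B3LYP-D3(BJ)/def2-SVP in the gas phase. What does the dispersion term do to the barrier? At B3LYP-D3(BJ)/def2-SVP, in electronic energy, the D3(BJ) dispersion term lowers the barrier, counted from the separated molecules, by 8.0 kcal/mol.

Next comes PBE0-D3(BJ)/def2-SVP. This single point gives a barrier that comes to 9.2 kcal/mol in electronic energy above the separated molecules at PBE0-D3(BJ)/def2-SVP//B3LYP-D3(BJ)/def2-SVP in the gas phase. For the two sides you find a -60.7 kcal/mol reaction energy in electronic energy between the separate, relaxed molecules of the two sides at PBE0-D3(BJ)/def2-SVP//B3LYP-D3(BJ)/def2-SVP in the gas phase. And the shift against the geometry's own level? In electronic energy in the gas phase, the change from B3LYP-D3(BJ)/def2-SVP to PBE0-D3(BJ)/def2-SVP//B3LYP-D3(BJ)/def2-SVP moves the barrier, counted from the separated molecules, by 0.6 kcal/mol: the two values count as about the same.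

The last level gives a barrier that comes to 11.9 kcal/mol in electronic energy above the separated molecules at M06-2X/6-31G(d)//B3LYP-D3(BJ)/def2-SVP in the gas phase. The two sides stand at a -57.7 kcal/mol reaction energy in electronic energy between the separate, relaxed molecules of the two sides at M06-2X/6-31G(d)//B3LYP-D3(BJ)/def2-SVP in the gas phase. What is the shift this time? In electronic energy in the gas phase, the change from B3LYP-D3(BJ)/def2-SVP to M06-2X/6-31G(d)//B3LYP-D3(BJ)/def2-SVP raises the barrier, counted from the separated molecules, by 2.1 kcal/mol.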